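Which bonds have to be made and broken in `C[NH:2][CH2:8][C@@H:7](C)[O:3]N>>C[NH:2][C@@H:7](C)[CH2:8][O:3]N`? C7-N2 forms, C8-O3 forms, C7-O3 breaks and C8-N2 breaks. The steps of one class all share one pattern of changing bonds between the same elements; in this step a carbon-nitrogen bond forms, a carbon-oxygen bond forms, a carbon-nitrogen bond breaks and a carbon-oxygen bond breaks; the members are steps that start from one molecule, taken from two public data sets and computed anew. Of a structure only the changing bonds, and which of them have an atom in common, decide on membership; 9 non-hydrogen atoms is the largest member's size.

What does the reactant carry at its reacting atoms? It is a neutral open chain that runs from the methyl group on N2 through C8 and C7 to O3 and a terminal amino group. N2 is a secondary amine nitrogen that bears a methyl group, one hydrogen and C8. C8 is an unbranched methylene carbon, bonded to N2 and to C7. C7 is the branched carbon: it bears one hydrogen, a methyl group and O3, and it is drawn as a stereocentre. O3 bridges C7 and the amino group, whose nitrogen carries two hydrogens.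

How are the reacting atoms connected in the step? C7 and C8 are its two carbons, N2 and O3 its two heteroatoms. Each of these atoms has a share in two of the four changing bonds, and at the saddle point they form a ring of four atoms, in the sequence N2, C7, O3, C8.

What is new in the product? C7 now bears N2 in place of O3, and the methylene carbon C8 now bears O3 in place of N2.

One level throughout, B3LYP-D3(BJ)/def2-SVP, geometries and harmonic frequencies included; 298.15 K, an ideal gas at 1 atm; in this class one molecule passes through the saddle point; each barrier is taken from the minimum at the reactant end of the path. To the electronic barrier are added the changes in zero-point energy and thermal enthalpy and the entropy term, which is minus the temperature times the change in entropy. The electronic barrier of this step, 83.9 kcal/mol, becomes 80.4 kcal/mol in free energy: the correction amounts to -3.5 kcal/mol. Counted over 104 of the class's steps, the correction has a median of -4.1 kcal/mol; the middle four fifths reach from -5.5 kcal/mol to -2.4 kcal/mol; the step told here lies inside that range. For a further step of the class: its electronic barrier less 4.1 kcal/mol, margin 1.7 kcal/mol: enough in at least four of five counted steps. 83.9 kcal/mol less 4.1 kcal/mol leaves 79.8 kcal/mol; computed: 80.4 kcal/mol; the gap, 0.6 kcal/mol, lies inside the margin.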